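A forecaster working blind had the drawn structures, the bonds that change, the level and the medium; every computed number stayed hidden from it. The step as drawn is `CCO[C:4](=[CH2:2])/[CH:5]=[CH:8]\[CH:6]=[CH:3]/[CH3:7]>>CCO/[C:4]([CH3:2])=[CH:5]/[CH:8]=[CH:6]\[CH:3]=[CH2:7]`. An ethoxy group sits on C4, and the conjugated chain C7-C3-C6-C8-C5-C4-C2 joins the methyl carbon C7 to the methylene end C2. H7 leaves C7 and arrives at C2: the H7-C7 bond breaks and the H7-C2 bond forms. In the drawing, C7-C3, C6-C8 and C5-C4 each rise to a double bond, while C3-C6, C8-C5 and C4-C2 each drop to a single bond. Every carbon keeps its neighbours in the skeleton; the hydrogen alone changes partner, and each double bond of the chain moves by one position. As drawn, from left to right, this step is a [1,7]-sigmatropic hydrogen shift. Three questions arise from the drawing: how high the barrier stands, how long the two partial bonds are at the transition state, and where that transition state lies between the two ends.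

The forecaster pictured one concerted shift of H7 along the conjugated chain. It reasoned that the barrier should lie under the cost of a bond homolysis and above that of a simple rotation. The forecaster judged that the ethoxy group beside C2 should lower the cost somewhat. It thought that partial hydride character on H7 should limit that help. The forecaster reasoned that H7 would leave a methyl and reach a methylene of nearly identical character. It expected a nearly symmetric transition state lying centrally between reactant and product. The forecaster expected both partial bonds to be stretched beyond a normal carbon-hydrogen bond. It also expected the forming H7-C2 to be slightly longer than the breaking H7-C7.

For the energies, the level is ωB97M-V/def2-TZVP//B3LYP-D3(BJ)/def2-SVP in the gas phase and the energies are given in electronic energy, unless something else is named; a barrier is counted from the reactant at its lowest located minimum. For the height of the climb, the calculation gives a 29.8 kcal/mol barrier in electronic energy above the reactant at its lowest located minimum at ωB97M-V/def2-TZVP//B3LYP-D3(BJ)/def2-SVP in the gas phase. The blind forecast of 22.0 kcal/mol for the barrier in electronic energy above the reactant at its lowest located minimum at ωB97M-V/def2-TZVP//B3LYP-D3(BJ)/def2-SVP in the gas phase lies 7.8 kcal/mol under the calculated value. Between the two sides of the step stands a reaction energy in electronic energy between the separate, relaxed molecules of the two sides at ωB97M-V/def2-TZVP//B3LYP-D3(BJ)/def2-SVP in the gas phase that comes to -2.9 kcal/mol.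

The geometry comes next. The methyl carbon holds its hydrogen with H7-C7 measuring 1.11 Å at the reactant end of the path. The optimised saddle point has H7-C7 measuring 1.36 Å at the transition state. The forecast of 1.42 Å for H7-C7 is 0.06 Å longer than the calculated value and counts as a hit. On the receiving side, the same structure has H7-C2 measuring 1.40 Å. The forecast of 1.45 Å for H7-C2 is 0.05 Å longer than the calculated value and counts as a hit. The path ends with H7-C2 measuring 1.10 Å at the product end of the path. Side by side, H7-C7 at the transition state, 1.36 Å, is shorter than H7-C2, 1.40 Å.

The last question concerns how far the bonds have come, and here the charges are IAO charges and the bond orders are of Wiberg's kind, in the IAO basis, at B3LYP-D3(BJ)/def2-SVP. Around the hydrogen, the transition state carries an H7-C2 bond order of 0.43 at the transition state and an H7-C7 bond order of 0.47. Along the chain, the same structure has a C7-C3 bond order of 1.35, a C6-C8 bond order of 1.39 and a C5-C4 bond order of 1.34. The other three chain bonds stand at a C3-C6 bond order of 1.47, a C8-C5 bond order of 1.45 and a C4-C2 bond order of 1.33. H7-C2 stands at 46% of its change in bond order, and H7-C7 stands at 50% of its change in bond order. On average the two forming and breaking bonds stand at 48% of their change in bond order, with a synchronicity of 0.96 at the transition state. H7-C7 and H7-C2 are about equally far along at the transition state. The blind forecast that the transition state would be central holds: the transition state is central.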